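Which bonds form and which break in each of two reactions? `C[O:4][C@H:10](C=O)[CH3:12]>>C[O+:4]=[C:10]=C[O-].[CH4:12]` is the first reaction. C12-H10 forms, C10-H10 breaks and C10-C12 breaks: one new bond and two lost. O4-C10 gains double-bond character, a single bond on the left of the arrow and a double bond on the right; as drawn, the bond from C10 to the formyl carbon also rises to a double bond, and the formyl carbon-oxygen double bond drops to a single bond. `[H]/N=[CH:8]\[CH2:7][C:2](=O)[O:11]C>>O=[C:2]=[CH2:7].[H]/N=[CH:8]\[O:11]C` is the second reaction. Its count runs the same way: C8-O11 forms, C7-C8 breaks and C2-O11 breaks. C7-C2 rises to a double bond.

Now the molecules, the way I read any structure before I touch it. The starting material of the first reaction, `C[O:4][C@H:10](C=O)[CH3:12]`, is a three-carbon aldehyde with a methoxy group on the carbon next to the formyl group. That carbon is C10, and it has four neighbours: O4 of the methoxy group, the formyl carbon, the methyl carbon C12 and the hydrogen H10. The drawing gives C10 a defined handedness. Counting hydrogens, I find three on the methyl group of the methoxy, three on C12, H10 on C10 and one on the formyl carbon, eight in all. C12 and H10 are both neighbours of C10 on the left of the arrow; on the right they are bonded to each other as methane, `[CH4:12]`. C10, H10 and C12 make up a ring of three atoms at the transition state, and the bond from O4 to C10 lies outside that ring. What remains is `C[O+:4]=[C:10]=C[O-]`. C10 now has two neighbours, O4 and the old formyl carbon, and the drawing gives it a double bond to each. O4 carries a formal plus charge and the old formyl oxygen a formal minus charge, so the molecule is neutral overall with its charges drawn apart. The methyl group on O4 and the hydrogen on the formyl carbon stay where they were, and the handedness at C10 is gone.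

The starting material of the second reaction, `[H]/N=[CH:8]\[CH2:7][C:2](=O)[O:11]C`, is a methyl ester with an imine at the other end of its three-carbon chain. C2 is the ester carbonyl carbon and O11 the ester oxygen that bears the methyl group. C7 is the methylene between C2 and C8, and C8 is the imine carbon, with a double bond to a nitrogen that bears one hydrogen. The hydrogens count up as one on nitrogen, one on C8, two on C7 and three on the methyl group, seven in all. Read along the chain, the reacting atoms run C8, C7, C2, O11, a row of four joined by three bonds. C8-O11 is the new bond between the two ends of that row, C7-C8 and C2-O11 are the outer bonds of the row, and C7-C2 is its middle bond. C2, C7, C8 and O11 make up a ring of four atoms at the transition state. The methoxy group travels whole: O11 leaves C2 and ends on C8 with its methyl group still attached. One product is ketene, `O=[C:2]=[CH2:7]`, with C2 bonded to the carbonyl oxygen on one side and C7 on the other, a double bond each way, and C7 keeps its two hydrogens. The other product is `[H]/N=[CH:8]\[O:11]C`, where C8 still has its hydrogen and its double bond to nitrogen and now bears the methoxy group in place of the chain. Neither product of this reaction is drawn with charges.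

Put next to each other, the two start alike. Each begins as one neutral molecule with four carbons and two oxygens, and each ends as two molecules. Each has one bond that forms and two that break, and each has at least one bond drawn single on the left and double on the right. Each also ends with a carbon that has just two neighbours and a double bond to both. The differences are plain to see too. The second reaction has a nitrogen in it, and the first has none. The first reaction starts from an aldehyde, the second from an ester. The ring of reacting atoms has three members in the first reaction and four in the second. A hydrogen moves from carbon to carbon in the aldehyde, with H10 the one hydrogen that changes its partner. In the ester every hydrogen stays on the atom that carried it, and the atom that changes its partner is an oxygen. Held side by side, one or more of the bonds that form or break in the first reaction end at a hydrogen atom, in the second reaction none does; both start from one molecule and end as more than one; the two are paired because their electronic barriers lie within 5.0 kcal/mol, their heavy atoms within three, they share no molecule and are not of one class.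

Each barrier is counted from the minimum at the reactant end of the path; all stand at ωB97M-V/def2-TZVP on geometries from B3LYP-D3(BJ)/def2-SVP in the gas phase. Temperature 298.15 K; zero-point and thermal terms from a frequency calculation at B3LYP-D3(BJ)/def2-SVP.

The first reaction's barrier in kcal/mol: electronic energy 79.9; with zero-point energy 75.5; enthalpy 75.7; free energy (harmonic, 1 atm) 75.3; free energy (low modes after Grimme, 1 M) 75.2.

The second reaction's barrier in kcal/mol: electronic energy 80.4; with zero-point energy 77.2; enthalpy 77.2; free energy (harmonic, 1 atm) 77.7; free energy (low modes after Grimme, 1 M) 77.6.

From 1 atm to 1 M neither free-energy barrier moves: in each reaction one species becomes one saddle point. What is left of the last step once the standard state is set aside, about -0.2 in the first reaction and about -0.1 kcal/mol in the second, is the low modes' treatment after Grimme.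

The two barriers, within 1.0 kcal/mol of each other in electronic energy, lie 2.4 kcal/mol apart in free energy (low modes after Grimme, 1 M), the second reaction's the higher. Zero-point energy gives -1.2, the step to enthalpy +0.2, the step to free energy -0.9 and the last step 0.0 kcal/mol to the first reaction's barrier less the second's: in sum -1.9 kcal/mol, from -0.5 kcal/mol in electronic energy to -2.4 kcal/mol in free energy (low modes after Grimme, 1 M); a plus raises the first reaction's barrier against the second's. Of the four steps zero-point energy moves the gap most; among pairs of this kind (a hydrogen at the changing bonds in one reaction alone; both from one molecule to more than one) drawn as this one is, computed alike, in which one step leads at all, it is that step in 81 of every 100. Adding zero-point energy moves the first reaction's barrier by -4.4 and the second reaction's by -3.2 kcal/mol: the first reaction's step is the lower by 1.2 kcal/mol.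

C10-H10 joins H10 to the carbon that also carries O4, the formyl group and C12 in the drawn reactant. Above 2,500 cm-1 the first reaction has eight modes in the reactant and seven at the saddle point, the second seven and seven; in both the first count equals the number of bonds to hydrogen atoms; C10-H10, the one bond to hydrogen that breaks in the first reaction, stands beside one such mode that is missing at its saddle point; the second reaction has no bond to hydrogen that breaks and keeps every such mode.

The methyl groups on the two methoxy oxygens keep their three hydrogens each from start to end. The modes above 2,500 cm-1 move the first reaction's barrier by -3.8 and the second's by +0.7 kcal/mol: the first reaction's part is the lower by 4.5 kcal/mol; all other modes together move the first's by -0.6 and the second's by -3.9 kcal/mol.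

Set the two drawings next to each other once more: one moves a hydrogen from carbon to carbon, the other moves an oxygen. In this pair, as in 82 of 100 of its kind, the lower zero-point step is that of the reaction with a hydrogen among the atoms whose bonds form or break; here every pair of the kind is counted, whichever step leads, and only the two zero-point steps are compared.

Stretches of bonds to hydrogen make up the modes above 2,500 cm-1; the first reaction's saddle point has one such stretch fewer than the reactant, that of the bond to hydrogen that breaks, and that stretch's zero-point energy comes off the barrier; all other modes together take back 3.3 kcal/mol of the 4.5 kcal/mol that the modes above 2,500 cm-1 put between the two zero-point steps.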